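`c1cnc(Oc2c[c:8]([c:9]([cH:4]c2)-[c:1]2[n:3]c(cn[c:2]2[CH3:6])N)[CH3:5])c2ccoc12`

You begin with the atoms that flank the single bond C9-C1 in `c1cnc(Oc2c[c:8]([c:9]([cH:4]c2)-[c:1]2[n:3]c(cn[c:2]2[CH3:6])N)[CH3:5])c2ccoc12`. Next to the axis, C8 bears a methyl group, C4 bears a hydrogen, C2 bears a methyl group and N3 is bare. What do these neighbours belong to? C9 is part of a benzene ring, and at the carbon opposite C9 that ring carries an ether oxygen. The oxygen leads on to a fused pair of rings: one six-membered with a ring nitrogen, the other five-membered with a ring oxygen. C1 is part of a pyrazine ring, and N3 in that ring is bonded to the carbon that carries the amino group. What happens here is the passage of two linked aromatic rings through a common plane. Picture the pyrazine ring held still while the benzene ring and its ether arm swing about C9-C1. A neural network potential named OrbMol v2 provided geometries and energies. Which atoms meet on each edge as the rings go through? At the transition state C8 faces N3 and C4 faces C2. A second flat form, C8 beside C2, was left out. Now follow the turn itself, and ask how far the rings travel. The twist of one ring against the other is about 65° before the turn, 0° at the transition state and about 60° after the turn. At the saddle point the torsion angle C8-C9-C1-C2 comes to 180°. What happens to the bond that carries the whole motion? Before the turn C9-C1 is 1.49 Å, at the transition state 1.50 Å, after the turn 1.49 Å. And the angle at C9 on the edge of C4? At the transition state the angle C4-C9-C1 comes to 120°; it is 119° before the turn and 119° after the turn. How tight do the edges get as they slide past each other? Where C8 passes N3, the nearest approach is H5···N3 at 2.48 Å. On the edge where C4 faces C2, the closest contact at the saddle point is H4···H6 at 1.96 Å. Keep both contacts in mind as you turn from shape to energy. The potential was built to copy ωB97M-V/def2-TZVPD. What, then, does the passage cost you? Values are gas-phase electronic energy, measured from the starting form, except where stated. You pay a climb of 9.6 kcal/mol in electronic energy to the saddle point, and the same summit appears as a free energy barrier of 11.8 kcal/mol at 298 K (low modes after Grimme). The path was followed from a single initial conformer. And where does the molecule land once the turn is over? The end lies at 0.1 kcal/mol in electronic energy against the start, which counts as level. In free energy at 298 K, end minus start is -0.1 kcal/mol.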